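Student: How close can somebody get to the barrier and the transition state of this fragmentation from the drawn structures alone?

Start with what the forecaster could see, and what not. It saw the structures, the list of bonds that change, and the question; no energy and no distance was shown to it. The reaction is `[H]/N=[C:9](/[O:5][CH2:4][NH2:2])[CH:1]=C>>[NH2+:2]=[CH-:4].N=[C:9]=[O:5].C=[CH2:1]`. One molecule, `[H]/N=[C:9](\[CH:1]=C)[O:5][CH2:4][NH2:2]`, falls into three fragments: `[CH-:4]=[NH2+:2]`, `N=[C:9]=[O:5]` and `C=[CH2:1]`. Reading the drawing, H4 leaves C4 and ends on C1. In bond terms, C4-H4 breaks and C1-H4 forms. Two bonds between heavy atoms go as well: C4-O5 breaks and C9-C1 breaks. The atoms H4, C4, O5, C9 and C1 make up a ring of five.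

Now the reasoning from the structures. The forecaster reasoned that a ring of five atoms would force the migrating hydrogen into a tight arrangement, and it reasoned that this should raise the barrier. The forecaster judged two of the fragments to be stable molecules. The third fragment was pictured by it as a carbene, and the forecaster thought that such a species should lie high in energy even with the amino group next to the divalent carbon. The forecaster concluded that the step should cost energy overall, so it expected a late transition state. In the forecaster's view the bond from C4 to H4 should be well stretched there, and the bond from C1 to H4 should already be fairly short. For the barrier, the forecaster argued that it should lie well above that of ordinary pericyclic fragmentations.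

Next, what the calculation gives, geometry to begin with. The saddle point shows 1.37 Å for C1-H4 and 1.41 Å for C4-H4 and 2.13 Å for C9-C1 and 2.17 Å for C4-O5 at the transition state. For reference, the starting minimum has a C4-H4 distance of 1.10 Å at the reactant end of the path, a C9-C1 distance of 1.48 Å and a C4-O5 distance of 1.46 Å. The motion across the saddle point has a single imaginary frequency of 1234i cm-1. Within that motion, of the stretching of the four forming and breaking bonds in the imaginary mode, C1-H4 makes up 49%, and of the stretching of the four forming and breaking bonds in the imaginary mode, C4-H4 makes up 49%.

How far has each bond changed at that point? A word on the measures: the bond orders are of Wiberg's kind, in the IAO basis and the charges are IAO charges, at B3LYP-D3(BJ)/def2-SVP. For the hydrogen, C1-H4 has covered 50% of the way to its product bond order at the transition state, and C4-H4 has covered 53% of the way to its product bond order. For the heavy atoms, C9-C1 has covered 70% of the way to its product bond order, and C4-O5 has covered 78% of the way to its product bond order. Over the whole set, the four forming and breaking bonds have made 63% of their change in bond order on average. As to the course of the path, the path has a single stage, and along the path C4-H4 and C1-H4 change together.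

Now the question of height can be put. By convention, energies are given in electronic energy at ωB97M-V/def2-TZVP//B3LYP-D3(BJ)/def2-SVP in the gas phase, unless something else is named, and a barrier is counted from the minimum at the reactant end of the path. The calculation gives a 96.3 kcal/mol barrier in electronic energy above the minimum at the reactant end of the path at ωB97M-V/def2-TZVP//B3LYP-D3(BJ)/def2-SVP in the gas phase. Across the whole step it gives a reaction energy of 52.9 kcal/mol in electronic energy between the minima at the two ends of the path at ωB97M-V/def2-TZVP//B3LYP-D3(BJ)/def2-SVP in the gas phase.

That leaves the items one by one. On the position of the transition state: the blind forecast that the transition state would be late holds: this is a late transition state. On the new bond to hydrogen: the blind forecast of 1.35 Å for C1-H4 at the transition state came out 0.02 Å too short, which counts as a hit. On the old bond to hydrogen: the forecast of 1.45 Å for C4-H4 came out 0.04 Å too long, which counts as a hit. On the height: the blind forecast of 58.0 kcal/mol for the barrier in electronic energy above the minimum at the reactant end of the path at ωB97M-V/def2-TZVP//B3LYP-D3(BJ)/def2-SVP in the gas phase came out 38.3 kcal/mol too low.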